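Let us put the two molecules on the board: partner A is `C[C:9]#[N+:5][O-:7]`, which bears N5, O7 and C9, and partner B is `CC[C:2](=[O:3])C(F)(F)F`, which bears C2 and O3. We begin with their frontier orbitals. For partner A the calculation places the HOMO of partner A at -6.8 eV at B3LYP-D3(BJ)/def2-SVP and the LUMO of partner A at 0.8 eV at B3LYP-D3(BJ)/def2-SVP. Partner B has the HOMO of partner B at -7.7 eV at B3LYP-D3(BJ)/def2-SVP and the LUMO of partner B at -1.7 eV at B3LYP-D3(BJ)/def2-SVP. Which pairing of a filled orbital with an empty one has the narrower gap? Here, the gap from the HOMO of partner B to the LUMO of partner A at B3LYP-D3(BJ)/def2-SVP, 8.5 eV, is larger than the gap from the HOMO of partner A to the LUMO of partner B at B3LYP-D3(BJ)/def2-SVP, 5.2 eV.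

Now we draw the whole step: `C[C:9]#[N+:5][O-:7].CC[C:2](C(F)(F)F)=[O:3]>>CC[C@:2]1(C(F)(F)F)[O:7][N:5]=[C:9](C)[O:3]1`.

As drawn, from left to right, this step is a 1,3-dipolar cycloaddition of a nitrile oxide to a carbonyl group.

What do the structures ask of us? C9 carries a methyl group and is drawn with a triple bond to N5, which carries O7. C2 is the carbonyl carbon, with an ethyl group and a trifluoromethyl group on it. Two bonds form, C9-O3 and O7-C2, and a ring of five atoms closes through C2, O7, N5, C9 and O3. O3-C2 drops to a single bond, and C9-N5 is drawn double on the right. Do both new bonds take shape in one passage over a single saddle point, or does the path pause somewhere? And what will the journey cost?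

Let us go to the saddle point, and fix our terms as we do: by bond order is meant the Wiberg bond order in the IAO basis, by charge the IAO charge, at B3LYP-D3(BJ)/def2-SVP. How long are the new bonds there, and how far has each come? The optimised structure has lengths of 2.01 Å for C9-O3 and 2.05 Å for O7-C2 at the transition state. We read a C9-O3 bond order of 0.28 and an O7-C2 bond order of 0.33. Across both of them, the two forming bonds have made 30% of their change in bond order on average. The bonds of the old framework stand at a C9-N5 bond order of 2.19, an O3-C2 bond order of 1.55 and an N5-O7 bond order of 1.29. Where does this point lie between the two ends? We can say that the transition state is early.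

Which way has electron density moved by then? In the calculation, partner A has given up 0.14 e of charge at the transition state, and partner B has taken up 0.14 e of charge at the transition state.

Now for the energies, with our convention on the board: unless something else is named, an energy here is a free energy (harmonic, 1 M) at ωB97M-V/def2-TZVP on geometries from B3LYP-D3(BJ)/def2-SVP in the gas phase and a barrier is counted from the separated molecules. What does it take to bend each partner into shape? Here, the electronic distortion energy of partner B at B3LYP-D3(BJ)/def2-SVP in the gas phase, 8.3 kcal/mol, is smaller than that of partner A, 24.1 kcal/mol. Set against that cost stands an electronic interaction energy of -26.2 kcal/mol between the two distorted partners at the transition state at B3LYP-D3(BJ)/def2-SVP in the gas phase.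

How high is the step? The climb comes out as a barrier that comes to 19.3 kcal/mol above the separated molecules, in free energy (harmonic, 1 M) at ωB97M-V/def2-TZVP//B3LYP-D3(BJ)/def2-SVP in the gas phase. And the course of the path? We find that the path runs in one stage. Where does it end? The computed step closes with a reaction energy of -28.7 kcal/mol between the separate, relaxed molecules of the two sides, in free energy (harmonic, 1 M) at ωB97M-V/def2-TZVP//B3LYP-D3(BJ)/def2-SVP in the gas phase.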